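Student: If I see only the two drawn structures, how high a barrier and what kind of transition state does a careful guess arrive at for this shift, and how does that guess compare with the calculation?

Tutor: Let me begin where the forecaster began. On seeing the structures, the forecaster pictured a shift of one carbon between the two atoms of the isocyano group. It reasoned that the migrating carbon would sit over both atoms of that group at the top of the path. The forecaster thought that the link between these two atoms would stay in place throughout.

Before we go on with that reasoning, look at the structures yourself. The reactant is `[H]/N=C/C(=C)[N+]#[C-]` and the product is `[H]/N=C/C(=C)C#N`. With labels on the reacting atoms the whole change reads `[H]/N=C/[C:7](=C)[N+:5]#[C-:2]>>[H]/N=C/[C:7](=C)[C:2]#[N:5]`. C7 is the carbon that carries the terminal methylene group and the imine arm. In the reactant it is bonded to N5, and C2 is the free end of the isocyano group. In the product it is bonded to C2, and N5 is the free end of a cyano group. Two bonds are involved: C7-C2 forms and C7-N5 breaks.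

Now the rest of the forecast. For the barrier, the forecaster reasoned that the carbon would have to pass a side-on arrangement with two weak, stretched bonds. That crossing was expected to be costly. The forecaster thought that the unsaturated arms on the migrating carbon could spread positive charge arising there, and it reasoned that this should ease the shift somewhat against an alkyl migration. For the geometry, the forecaster expected the breaking bond to nitrogen to be clearly stretched from its usual length. It reasoned that the forming bond between the carbons should be the longer of the two, since a bond between two carbons was thought to be longer by nature than one from carbon to nitrogen. The forecaster judged that both bonds would be about equally developed, so it guessed a central transition state.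

Then comes what the calculation has to say, starting with geometry. At the start, the optimised structure has C7-N5 at 1.38 Å at the reactant end of the path. At the saddle point the same bond appears as C7-N5 at 1.77 Å at the transition state. On this distance, the forecast of 1.80 Å for C7-N5 is 0.03 Å longer than the calculated value and counts as a hit. The other side of the triangle is the new bond, which the saddle point shows as C7-C2 at 1.65 Å, on its way to C7-C2 at 1.44 Å at the product end of the path. The blind forecast of 1.85 Å for C7-C2 at the transition state is 0.20 Å longer than the calculated value. The guess that the forming bond would be the longer of the two does not hold.

The motion across the top belongs to a single imaginary frequency of 393i cm-1. Within that mode, C7-N5 makes up 76% of the stretching of the two forming and breaking bonds in the imaginary mode.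

Next you asked how high the top lies. A word on conventions: energies are given in electronic energy at M06-2X/def2-TZVP//B3LYP-D3(BJ)/def2-SVP in the gas phase, unless something else is named, and a barrier is counted from the minimum at the reactant end of the path. The climb comes out as a barrier of 37.4 kcal/mol in electronic energy above the minimum at the reactant end of the path at M06-2X/def2-TZVP//B3LYP-D3(BJ)/def2-SVP in the gas phase. Set against that number, the blind forecast of 35.0 kcal/mol for the barrier in electronic energy above the minimum at the reactant end of the path at M06-2X/def2-TZVP//B3LYP-D3(BJ)/def2-SVP in the gas phase lies 2.4 kcal/mol under the calculated value. Beyond the top, the path ends with a reaction energy of -18.6 kcal/mol in electronic energy between the minima at the two ends of the path at M06-2X/def2-TZVP//B3LYP-D3(BJ)/def2-SVP in the gas phase.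

What remains is the look of the transition state, and for that we need bond orders; the charges are IAO charges and the bond orders are of Wiberg's kind, in the IAO basis, at B3LYP-D3(BJ)/def2-SVP. The saddle point carries a C7-C2 bond order of 0.66 at the transition state and a C7-N5 bond order of 0.46. As shares of the whole change, C7-C2 stands at 60% of its change in bond order, and C7-N5 stands at 57% of its change in bond order. For the pair, the two forming and breaking bonds have made 59% of their change in bond order on average. As to where that places the top of the path, the blind forecast that the transition state would be central holds: the transition state is central.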